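`C[C:1](=O)[O:3]/[C:5](C)=[N:8]/c1ccco1>>C[C:1](=O)[N:8](c1ccco1)[C:5](C)=[O:3]`

`COC/[N:8]=[C:5](\C)[O:3][C:1](C)=O>>COC[N:8]([C:5](C)=[O:3])[C:1](C)=O`

Read from left to right, both reactions drawn here are of one class: each is a Mumm rearrangement.

The single change between the two structures is the group on N8. In the 2-furyl member, N8 is bonded to a furan ring through the ring carbon next to the ring oxygen; in the methoxymethyl member, N8 is bonded to a methylene carbon that carries a methoxy group. The rest of the reactant is common to both. C5 bears a methyl group, is double-bonded to N8 and singly bonded to O3, and O3 carries an acetyl group whose carbonyl carbon is C1. Each reactant is an imidate with an acetyl group on its oxygen. In both reactions, the new bond N8-C1 forms and O3-C1 breaks, so the acetyl group passes from O3 to N8. C5-O3 rises to a double bond, and C5-N8 drops to a single bond. The varied group stands directly on N8, an atom that gains a bond, and its own bonds stay as drawn. The product of the 2-furyl member has N8 bearing the furan ring and two acetyl groups, one containing C1 and the other containing C5, with O3 as the carbonyl oxygen of C5. The product of the methoxymethyl member has these two acetyl groups on N8 beside the methoxymethyl group.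

The barriers are given in electronic energy, in the gas phase; either member's barrier starts from the reactant at its lowest located minimum; no structure is optimised anew for either level: the geometries are those of B3LYP-D3(BJ)/def2-SVP; gaps of 1.0 kcal/mol or less are left uncalled. The 2-furyl member comes to a barrier of 19.3 kcal/mol at B3LYP-D3(BJ)/def2-SVP, the methoxymethyl member to one of 16.4 kcal/mol; the gap is 2.9 kcal/mol, and the lower barrier is the methoxymethyl member's. At B3LYP-D3(BJ)/def2-TZVP the barrier is 18.4 kcal/mol for the 2-furyl member and 16.4 kcal/mol for the methoxymethyl member; between the two lies a gap of 2.0 kcal/mol, the methoxymethyl member being the lower. Going from B3LYP-D3(BJ)/def2-SVP to B3LYP-D3(BJ)/def2-TZVP, the barrier of the 2-furyl member moves by -0.9 kcal/mol, that of the methoxymethyl member by 0.0 kcal/mol; the methoxymethyl member's barrier less the 2-furyl member's makes a gap of -2.9 kcal/mol before the change and of -2.0 kcal/mol after, a move of 0.9 kcal/mol. Over 136 counted pairs, made of 109 reactions of this class, a barrier's move has a median size of 0.5 kcal/mol, a gap's move one of 0.2 kcal/mol, and eight of ten gaps move by no more than 0.4 kcal/mol; 70 of the pairs have a gap that is called at B3LYP-D3(BJ)/def2-SVP: at B3LYP-D3(BJ)/def2-TZVP the order is kept in 67 of these, turned round in none and too close to call in 3; this pair is one of those counted. If a further pair of this class is in question, the gap at B3LYP-D3(BJ)/def2-SVP stands for the gap at B3LYP-D3(BJ)/def2-TZVP, give or take 0.4 kcal/mol in eight cases of ten; against a gap's 0.2 kcal/mol, a barrier's own median move is 0.5 kcal/mol: twice as much or more; none of these numbers says how accurate either level is. Here the gap moves by 0.9 kcal/mol, which is beyond the allowance of 0.4 kcal/mol; the pair's order holds: the methoxymethyl member has the lower barrier at B3LYP-D3(BJ)/def2-SVP and at B3LYP-D3(BJ)/def2-TZVP.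

How often such an estimate holds was counted on some computed cases of the class; for further cases it may hold less often.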